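What barrier, what stretched bonds and what kind of transition state belong to the step `C[C@@H:1](c1c(F)c(F)c(F)c(F)c1F)[OH:9].FC[CH:8]=[O:3]>>C[C:1](c1c(F)c(F)c(F)c(F)c1F)=[O:9].FC[CH2:8][OH:3]`? Seeing the two structures, the forecaster pictured both hydrogens moving in one cyclic arrangement of C1, O9, H9, O3, C8 and H1. The step drawn here, read from left to right, is an uncatalysed transfer of two hydrogens from an alcohol to a carbonyl group. Partner A is `C[C@H:1]([OH:9])c1c(F)c(F)c(F)c(F)c1F`, which bears C1, O9, H1 and H9, and partner B is `[O:3]=[CH:8]CF`, which bears O3 and C8. In partner A, C1 carries a methyl group and a pentafluorophenyl ring besides O9 and H1. In partner B, C8 is the carbon of the carbonyl group and is joined to a fluoromethyl group. On the drawing, H1-C1 and O9-H9 break while H1-C8 and H9-O3 form; C1-O9 rises to a double bond and C8-O3 drops to a single bond.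

The forecaster reasoned that no metal or base would hold the two oxygens together, and that the bond from C1 to H1 would have to break with no prior activation of the carbonyl group. It argued that these burdens would fix the height of the barrier. The forecaster thought that the substituents would push in opposite directions. It reasoned that the pentafluorophenyl group would make C1 a poor hydride donor, and that the fluoromethyl group would make C8 more electrophilic. The forecaster concluded that the transition state should lie near the middle of the path, and that it would be neither clearly early nor clearly late. The forecaster judged the hydride transfer to be the harder event, so H1-C1 should be stretched beyond its normal length. It reasoned that H9 would shift between the two oxygens over a short distance, and that O9-H9 would be only moderately stretched.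

The answer now follows the path from its reactant end. There the calculation has H1-C1 measuring 1.10 Å at the reactant end of the path and O9-H9 measuring 0.97 Å. The saddle point of the computed path has H1-C1 measuring 1.36 Å at the transition state; the forecast of 1.38 Å for H1-C1 is 0.02 Å longer than the calculated value and counts as a hit. Its oxygen side shows O9-H9 measuring 1.15 Å, and the forecast of 1.15 Å for O9-H9 is exactly the calculated value and counts as a hit. On the receiving atoms the optimised structure has H1-C8 measuring 1.33 Å and H9-O3 measuring 1.24 Å. The product end brings H1-C8 measuring 1.11 Å at the product end of the path and H9-O3 measuring 0.97 Å.

How far have the bonds come at that point? By bond order is meant the Wiberg bond order in the IAO basis, by charge the IAO charge, at B3LYP-D3(BJ)/def2-SVP. For the two bonds that break, the bond order of H1-C1 at the transition state, 0.44, and that of O9-H9, 0.48, are about the same. For the two that form, the bond order of H1-C8 at the transition state, 0.47, is larger than that of H9-O3, 0.39. The two carbon-oxygen bonds stand at C1-O9 with a bond order of 1.27 at the transition state and C8-O3 with a bond order of 1.33. On the path of H1, H1-C1 has made 52% of its change in bond order, and H1-C8 has made 50% of its change in bond order. H1-C1 and H1-C8 are about equally far along at the transition state. On the path of H9, O9-H9 has made 43% of its change in bond order at the transition state, and H9-O3 has made 43% of its change in bond order. H9-O3 and O9-H9 are about equally far along at the transition state. The path has a single stage, and along the path H1-C1 and O9-H9 change together. On average the four forming and breaking bonds stand at 47% of their change in bond order at the transition state, with a synchronicity of 0.94 at the transition state. The blind forecast that the transition state would be central holds: the transition state is central.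

Next comes the electron count between the two molecules: partner A has given up 0.22 e of charge at the transition state, and partner B has taken up 0.22 e of charge at the transition state. At the receiving carbon the calculation places C8 with a charge of 0.27 e at the reactant end of the path and C8 with a charge of 0.12 e at the transition state. At the giving carbon it places C1 with a charge of 0.11 e at the reactant end of the path and C1 with a charge of 0.27 e at the transition state. Among the frontier orbitals, the gap from the HOMO of partner B to the LUMO of partner A at B3LYP-D3(BJ)/def2-SVP, 6.4 eV, is larger than the gap from the HOMO of partner A to the LUMO of partner B at B3LYP-D3(BJ)/def2-SVP, 5.9 eV.

What remains is the energy of the step. Here the level is ωB97M-V/def2-TZVP//B3LYP-D3(BJ)/def2-SVP in the gas phase, energies are told in electronic energy and a barrier is measured from the complex of the two partners, save where something else is named. The cost of bending each molecule into its saddle-point shape comes first: the electronic distortion energy of partner A at B3LYP-D3(BJ)/def2-SVP in the gas phase, 45.5 kcal/mol, is larger than that of partner B, 14.1 kcal/mol. The 45.5 kcal/mol of electronic energy to distort partner A, the 14.1 kcal/mol of electronic energy to distort partner B and the electronic interaction energy of -42.4 kcal/mol between them add up to the barrier of 17.2 kcal/mol in electronic energy above the separated molecules at B3LYP-D3(BJ)/def2-SVP in the gas phase. Between the two ends of the path lies a reaction energy of -2.5 kcal/mol in electronic energy between the minima at the two ends of the path at ωB97M-V/def2-TZVP//B3LYP-D3(BJ)/def2-SVP in the gas phase. For the question as posed, the computed answer is a barrier of 35.9 kcal/mol in electronic energy above the complex of the two partners at ωB97M-V/def2-TZVP//B3LYP-D3(BJ)/def2-SVP in the gas phase. The blind forecast of 36.0 kcal/mol for the barrier in electronic energy above the complex of the two partners at ωB97M-V/def2-TZVP//B3LYP-D3(BJ)/def2-SVP in the gas phase lies 0.1 kcal/mol over the calculated value and counts as a hit.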